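Let us begin at the board with what the forecaster could see: the structures, the bonds that change, the level, the medium and what was asked. It saw no number of the calculation. We write the step out with its labels: `CCC[C@H:2]([CH:4]=[CH2:8])[O:3][C:7](C(F)(F)F)=[NH:5]>>CCC/[CH:2]=[CH:4]\[CH2:8][NH:5][C:7](C(F)(F)F)=[O:3]`.

The step drawn here, read from left to right, is a [3,3]-sigmatropic rearrangement of an allylic imidate to an amide (the Overman type).

Let us read the left side slowly. C2 carries the propyl chain and is bonded to O3 and to C4, and C4 is joined by a double bond to the terminal carbon C8. O3 is bonded to C7, which carries the trifluoromethyl group and a double bond to N5. On the right side N5-C8 forms and O3-C2 breaks. C7-O3 rises to a double bond and N5-C7 drops to a single bond. In the same step C2-C4 rises to a double bond and C4-C8 drops to a single bond.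

Now we follow the forecaster. It reasoned that a bond broken and a bond made in one act would still cost energy. It thought that the propyl group on C2 would ease the barrier slightly. It expected the cis alkene of the product to add some cost back. The forecaster inferred a height for the barrier from the hours of heating it assumed for this kind of step.

The forecaster argued that the trifluoromethyl group would pull electron density from C7 and loosen O3-C2. O3-C2 should stretch more than N5-C8 is compressed, and N5-C8 should stay quite long. The forecaster reasoned that bond breaking would be further along than bond making with both incomplete. It concluded that the transition state would be central.

We leave the forecast there and take up the calculation, starting with the breaking bond. The computed path starts with O3-C2 at 1.44 Å at the reactant end of the path, and the optimised saddle point has O3-C2 at 2.02 Å at the transition state.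

The forecast of 2.15 Å for O3-C2 turned out 0.13 Å too long, which counts as a hit.

We go across the ring to the forming bond. The computed product has N5-C8 at 1.46 Å at the product end of the path, and the saddle point has N5-C8 at 2.24 Å at the transition state.

The forecast of 2.10 Å for N5-C8 turned out 0.14 Å too short, which counts as a hit.

At the transition state the reacting atoms form a ring of six atoms, a chair. We turn from lengths to bonding, and bond orders are Wiberg bond orders in the IAO basis and charges are IAO charges, at B3LYP-D3(BJ)/def2-SVP. The calculation places a bond order of 0.28 for N5-C8 at the transition state beside a bond order of 0.34 for O3-C2. In the imidate part of the ring we find a bond order of 1.40 for C7-O3 and a bond order of 1.55 for N5-C7. Among the three carbons of the allyl part we find a bond order of 1.37 for C2-C4 and a bond order of 1.55 for C4-C8.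

Put as progress, N5-C8 stands at 29% of its change in bond order, and O3-C2 stands at 62% of its change in bond order. Across the pair, the two forming and breaking bonds have made 46% of their change in bond order on average.

The blind forecast that the transition state would be central holds: the transition state is central.

Now we come to the energies, and the level is ωB97M-V/def2-TZVP//B3LYP-D3(BJ)/def2-SVP in the gas phase, the energies are given in electronic energy and a barrier is counted from the reactant at its lowest located minimum, unless something else is named. From imidate to amide the calculation arrives at a reaction energy that comes to -15.7 kcal/mol in electronic energy between the reactant and the product, each at its lowest located minimum at ωB97M-V/def2-TZVP//B3LYP-D3(BJ)/def2-SVP in the gas phase.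

What remains on the board is the height of the barrier. In the calculation, level after level on the same structures (the saddle point and the minima on both sides, from B3LYP-D3(BJ)/def2-SVP), the barrier in electronic energy above the reactant at its lowest located minimum in the gas phase reads 32.0 kcal/mol at B3LYP-D3(BJ)/def2-SVP, 34.6 kcal/mol at B3LYP/6-31G(d), 36.0 kcal/mol at PBE0-D3(BJ)/def2-SVP, 35.7 kcal/mol at PBE0-D3(BJ)/def2-TZVP and 38.4 kcal/mol at ωB97M-V/def2-TZVP.

The blind forecast of 29.0 kcal/mol for the barrier in electronic energy above the reactant at its lowest located minimum at ωB97M-V/def2-TZVP//B3LYP-D3(BJ)/def2-SVP in the gas phase turned out 9.4 kcal/mol too low.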